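At the reactant end of the path, before any bond has started to change, both partners are intact, and the step as drawn runs `CC(C)/[CH:8]=[S+:5]/[O-:3].C[C:9](c1ncco1)=[CH2:6]>>CC(C)[C@H:8]1[S:5][O:3][C@@:9](C)(c2ncco2)[CH2:6]1`. As drawn, from left to right, this step is a 1,3-dipolar cycloaddition of a sulfine (a thiocarbonyl oxide) to an alkene.

The sulfine `CC(C)/[CH:8]=[S+:5]/[O-:3]` is a chain of three heavy atoms: C8, S5 and O3. C8 carries one hydrogen and an isopropyl group, and a double bond joins it to S5. S5 bears the formal positive charge. O3, bonded to S5 alone, bears the formal negative charge. The isopropyl group and O3 are drawn trans across the C8-S5 double bond. The alkene `C[C:9](c1ncco1)=[CH2:6]` has two unlike ends. C6 is a methylene end, with two hydrogens and no other group. C9 has no hydrogen; it bears a methyl group and an oxazole ring, attached through the ring carbon that stands between the ring nitrogen and the ring oxygen. That ring sits directly on a reacting atom, and its nitrogen and oxygen are the neighbours of the attachment point.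

Which ends meet can be read off the product `CC(C)[C@H:8]1[S:5][O:3][C@@:9](C)(c2ncco2)[CH2:6]1`. The carbon end of the sulfine, C8, bonds to the methylene end: C8-C6 is a new bond. The oxygen end, O3, bonds to the substituted carbon: O3-C9 is a new bond. Two bonds form in this step, and they close a ring of five atoms, C8, S5, O3, C9 and C6. In the same step C8-S5 drops to a single bond, and C6-C9 drops to a single bond. S5-O3 is drawn as a single bond on both sides of the arrow, and the product carries no formal charges as drawn.

In the product, C8 still bears its hydrogen and its isopropyl group, and its ring neighbours are S5 and C6. C9 bears the methyl group and the oxazole ring, and its ring neighbours are O3 and C6. Both are stereocentres as drawn, with the methylene carbon C6 between them. At the saddle point the reacting atoms form a ring of five atoms, and the transition state is exo. Endo and exo go by the alkene's methyl group here, and not by its aryl group.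

A bond's progress is the share made of its change in Wiberg bond order from end to end of the path; the energies, electronic, in the gas phase, at B3LYP-D3(BJ)/def2-SVP, count from the complex of the two partners. The step has a barrier of 10.0 kcal/mol and a reaction energy of -32.3 kcal/mol. The saddle point in numbers: C8-C6 2.09 Å (bond order 0.46) and O3-C9 2.57 Å (bond order 0.14). On the mean the two forming bonds have come 30% of their way at the saddle point; the 299 steps of its class computed alike show a median of 37%, eight of ten between 33% and 39%: this step lies under the lower end of that span. Halved at the median of their reaction energies, -30.6 kcal/mol, these steps show a median of 36% at the saddle points of the more downhill half and of 38% in the other half: in this class the bonds have come less far at the saddle points of the more downhill steps; this step is of the more downhill half. Beside two other classes computed alike, from the most downhill on, each with its median reaction energy and the median of how far the bonds have come at its saddle points: a 1,3-dipolar cycloaddition of a sulfine (a thiocarbonyl oxide) to an alkyne, 405 steps: -57.5 kcal/mol, 30%; this step's class, 299 steps: -30.6 kcal/mol, 37%; a loss of dinitrogen from a 2,5-disubstituted tetrazole to a nitrile imine, 74 steps: +20.4 kcal/mol, 68%. Within 4 points of the median of this step's class: there lie eight of ten or more of its steps, and so much a next step of the class has to allow for; less far the more downhill that next step is. A basis as small as def2-SVP describes oxidised sulfur poorly. On the same geometries the more reliable ωB97M-V/def2-TZVP gives this step a barrier of 18.2 kcal/mol. For steps of this kind ωB97M-V/def2-TZVP puts the reaction energy about 4 kcal/mol higher than B3LYP-D3(BJ)/def2-SVP does, which would make it about -28 kcal/mol for this step. At ωB97M-V/def2-TZVP the median reaction energy for this step's class would be about -27 kcal/mol in place of -30.6 kcal/mol. At ωB97M-V/def2-TZVP the median reaction energy for the 1,3-dipolar cycloaddition of a sulfine to an alkyne would be about -50 kcal/mol in place of -57.5 kcal/mol.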